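On seeing `Cl[C:2]([CH:9]=[C:8]=[O:1])=[O:7].FC(F)[CH:6]=[O:5]>>FC(F)[C@H:6]1[O:7][C:2](Cl)=[CH:9][C:8](=[O:1])[O:5]1` the forecaster thought of the ketene carbon C8. The step drawn here, read from left to right, is a [4+2] cycloaddition of an alpha-oxoketene with a carbonyl compound to a 1,3-dioxin-4-one. Partner A is `[O:1]=[C:8]=[CH:9][C:2](=[O:7])Cl`, which bears O1, C2, O7, C8 and C9, and partner B is `[O:5]=[CH:6]C(F)F`, which bears O5 and C6.

What can be read off the drawing before anything is estimated? Two bonds must form, O7-C6 and C8-O5. The product ring holds six atoms. The drawing also moves the double bonds: C2-C9 rises to a double bond, while O7-C2, C9-C8 and C6-O5 each drop to a single bond. None of this says how the atoms get there, and a sceptic has to ask what else is needed: how long each new bond is at the transition state, how high the barrier stands, and where on the path the transition state lies.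

The forecaster reasoned that C8 was strongly electrophilic because it stood between its own carbonyl oxygen and the acyl group. O5 should therefore attack it readily, and that new bond should be the leading one and should be well formed at the transition state. The other closure was expected to be harder. A weakly nucleophilic carbonyl oxygen, O7, would have to reach a carbon that was only moderately electrophilic, so O7-C6 should lag and should stay long at the transition state.

How high should the barrier be? The forecaster judged that the chlorine on C2 would make O7 a poorer donor and slow the second bond. It reasoned that the difluoromethyl group on C6 would help that closure but would hurt the attack by O5. The forecaster concluded that these effects would roughly offset each other. Bringing two molecules together should also cost entropy, and that cost should add to the free-energy barrier. The last question was the position of the transition state. The forecaster concluded that it would be central overall, because C8-O5 would stand close to its final length while O7-C6 would still be distant from it.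

All of that comes from a drawing, so each item now needs its number. How high is the climb? Unless something else is named, an energy here is a free energy (low modes after Grimme, 1 M) at ωB97M-V/def2-TZVP on geometries from B3LYP-D3(BJ)/def2-SVP in the gas phase, and a barrier is counted from the separated molecules. For this step the calculation arrives at a barrier in free energy (low modes after Grimme, 1 M) above the separated molecules at ωB97M-V/def2-TZVP//B3LYP-D3(BJ)/def2-SVP in the gas phase that comes to 20.6 kcal/mol. The blind forecast of 27.0 kcal/mol for the barrier in free energy (low modes after Grimme, 1 M) above the separated molecules at ωB97M-V/def2-TZVP//B3LYP-D3(BJ)/def2-SVP in the gas phase lies 6.4 kcal/mol over the calculated value.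

And what separates the two ends of the step? Here the computed balance is a -3.6 kcal/mol reaction energy in free energy (low modes after Grimme, 1 M) between the separate, relaxed molecules of the two sides at ωB97M-V/def2-TZVP//B3LYP-D3(BJ)/def2-SVP in the gas phase. How many stages lie between those ends? The path runs in one stage.

Now the geometry of the saddle point, one bond at a time. The optimised structure has O7-C6 at 2.08 Å at the transition state. The forecast of 2.25 Å for O7-C6 is 0.17 Å longer than the calculated value. The partner bond in the same structure stands with C8-O5 at 1.91 Å. The forecast of 1.85 Å for C8-O5 is 0.06 Å shorter than the calculated value and counts as a hit. For scale, the path ends with O7-C6 at 1.43 Å at the product end of the path and C8-O5 at 1.39 Å.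

A distance alone leaves the electrons out of account, so a second measure is needed. By bond order is meant the Wiberg bond order in the IAO basis, by charge the IAO charge, at B3LYP-D3(BJ)/def2-SVP. At the saddle point the two new contacts carry O7-C6 with a bond order of 0.22 at the transition state and C8-O5 with a bond order of 0.33. What of the chain in partner A? There the computed structure has O7-C2 with a bond order of 1.61, C2-C9 with a bond order of 1.27 and C9-C8 with a bond order of 1.38. The two carbonyl groups, aldehyde and ketene, carry C6-O5 with a bond order of 1.66 and O1-C8 with a bond order of 2.03.

Has charge passed between the molecules on the way up? Partner A has taken up 0.09 e of charge at the transition state, and partner B has given up 0.09 e of charge at the transition state. At the ketene carbon the calculation has C8 with a charge of 0.52 e at the reactant end of the path and C8 with a charge of 0.49 e at the transition state. At the aldehyde oxygen it has O5 with a charge of -0.36 e at the reactant end of the path and O5 with a charge of -0.34 e at the transition state.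

That leaves the question of position, which needs each new bond measured against its end point. O7-C6 has covered 23% of the way to its product bond order, and C8-O5 has covered 34% of the way to its product bond order. On average the two forming bonds stand at 28% of their change in bond order. The blind forecast that the transition state would be central does not hold: the transition state is early.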